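The question: in the step `CC[C:6]#[N+:3][CH2-:7].C/[CH:1]=[CH:4]\OC(F)(F)F>>CC[C:6]1=[N:3][CH2:7][C@H:1](C)[C@@H:4]1OC(F)(F)F`, which bonds change between which labelled atoms, and what does the calculation give for its barrier and for a further step of its class? As drawn, from left to right, this step is a 1,3-dipolar cycloaddition of a nitrile ylide to an alkene. In the nitrile ylide, C6 carries an ethyl group and is triply bonded to N3, which bears the formal positive charge. N3 is singly bonded to C7, a methylene end with the formal negative charge. The alkene has its double bond between C1 and C4. C1 carries a methyl group and one hydrogen, and C4 carries one hydrogen and a trifluoromethoxy group, attached through its oxygen. Two bonds form: C6-C4 joins the ethyl-bearing carbon to the oxygen-bearing alkene carbon, and C7-C1 joins the methylene end to the methyl-bearing alkene carbon. C4-C1 drops to a single bond. The carbon-nitrogen triple bond at C6 is drawn as a double bond in the product, which has no formal charges. The product is a five-membered ring of C6, N3, C7, C1 and C4, in which C1 and C4 are drawn as stereocentres. Each barrier stands above the separated molecules; the level is B3LYP-D3(BJ)/def2-SVP throughout, and the kind of energy is electronic; the structures are the gas-phase ones throughout, and a solvent model is laid on them in single-point calculations. The barrier of this step is 4.7 kcal/mol in the gas phase, 6.5 kcal/mol in a conductor-like polarizable continuum model of acetonitrile: a change of +1.8 kcal/mol. Looking at all 166 counted steps of this class, the median of the shifts is +1.8 kcal/mol, and +0.8 kcal/mol to +2.7 kcal/mol is the span of eight in ten; this step belongs to those counted and lies within that span. For a further step that belongs to this class, the class's rule gives that step's barrier in the conductor-like model of acetonitrile as the one in the gas phase plus 1.8 kcal/mol, the margin being 1.0 kcal/mol, the span's greatest distance from the median; that margin is on the change of medium alone; at 1.0 kcal/mol the margin is over half of the median's 1.8 kcal/mol: the rule says which way the barrier shifts rather than how far. For the step at hand, 4.7 kcal/mol plus 1.8 kcal/mol gives 6.5 kcal/mol, the very value computed in the conductor-like model of acetonitrile, to the tenth; without the 1.8 kcal/mol of the rule the gap is 1.8 kcal/mol.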